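In `[cH:10]1[cH:8][n:2][n:4][cH:1][n:7]1.C1CC1[CH:6]=[CH2:11]>>C1CC1[C@@H:6]1[C@H:8]2[CH:10]=[N:7][C@H:1]([N:4]=[N:2]2)[CH2:11]1`, every ring carbon of the azine, the reacting carbons C8 and C1 among them, carries one hydrogen, while the alkene carries a cyclopropyl group on C6 and ends in the methylene carbon C11. As drawn, from left to right, this step is a Diels-Alder reaction of an azine with an alkene. The azine is a six-membered ring of three carbons and three nitrogens, joined in the sequence C10, C8, N2, N4, C1, N7. C8 and C1 stand opposite each other across this ring: the adjacent nitrogens N2 and N4 link them on one side, and C10 and N7 link them on the other. The neighbours of C8 in the ring are the carbon C10 and the nitrogen N2, whereas both ring neighbours of C1 are nitrogens, N4 and N7. On the alkene, C6 bears one hydrogen and the cyclopropyl group, and C11 bears two hydrogens. Two bonds form in this step: C8-C6 and C1-C11. The alkene bond C6-C11 drops to a single bond. In the azine, C8-N2, N4-C1, C10-C8 and C1-N7 each drop to a single bond, while N2-N4 and C10-N7 each rise to a double bond. The product is bicyclic: C8 and C1 are now bridgeheads, each bearing one hydrogen, and three two-atom bridges connect them, namely N2-N4, C10-N7 and C6-C11. The three-membered ring stays attached at C6, and C11 is a ring methylene. Gas phase, electronic energies, barriers from the separated molecules; the geometries come from B3LYP-D3(BJ)/def2-SVP. This step's barrier reads 15.9 kcal/mol at B3LYP-D3(BJ)/def2-SVP and 19.3 kcal/mol at B3LYP-D3(BJ)/def2-TZVP, a move by +3.4 kcal/mol. Over 221 steps of the class, computed alike, that change has a median of +4.3 kcal/mol; its middle eight tenths run from +3.6 kcal/mol to +5.5 kcal/mol: this step lies under the lower end of that span. What to allow for on a next step of this class computed alike: 1.2 kcal/mol around the barrier at B3LYP-D3(BJ)/def2-SVP with the class's median added, as in eight of ten or more of these steps. For this step too the sum came within the allowance: 20.2 kcal/mol, 0.9 kcal/mol from its barrier at B3LYP-D3(BJ)/def2-TZVP.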